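What is the barrier of the step `[CH:9]#[N+:1][NH-:6].Fc1cc(F)cc([C:3]#[N:4])c1>>Fc1cc(F)cc(-[c:3]2[nH:6][n:1][cH:9][n:4]2)c1`, and on what does that number depend?

The bonds to be made are C9-N4 and N6-C3, and the drawing shows no bond that has to be broken outright. The reactant `[CH:9]#[N+:1][NH-:6]` offers a chain of three atoms: C9, which carries one hydrogen; N1, which carries the positive formal charge; and N6, which carries one hydrogen and the negative formal charge. The nitrile `[N:4]#[C:3]c1cc(F)cc(F)c1` offers C3 and N4, joined by a triple bond, with C3 attached to a benzene ring bearing two fluorine atoms. C9 joins N4 and N6 joins C3, so C3, N6, N1, C9 and N4 close a five-membered ring in the product. C9-N1 and N4-C3 are triple bonds in the reactants and ring bonds in the product. N6 keeps its hydrogen.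

The step drawn here, read from left to right, is a 1,3-dipolar cycloaddition of a nitrile imine to a nitrile.

How high is the saddle point of this step? Which number belongs to which kind of energy? How far does the number move when the level of theory changes on the same geometries? And where does the step end?

Unless something else is named, an energy here is an electronic energy at ωB97M-V/def2-TZVP on geometries from B3LYP-D3(BJ)/def2-SVP in the gas phase, and a barrier is counted from the separated molecules. The step has a barrier in electronic energy above the separated molecules at ωB97M-V/def2-TZVP//B3LYP-D3(BJ)/def2-SVP in the gas phase that comes to 8.5 kcal/mol.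

The zero-point term comes next, and the step then shows a barrier in electronic energy with zero-point energy above the separated molecules at ωB97M-V/def2-TZVP//B3LYP-D3(BJ)/def2-SVP in the gas phase that comes to 9.6 kcal/mol. The enthalpy gives a barrier in enthalpy above the separated molecules at ωB97M-V/def2-TZVP//B3LYP-D3(BJ)/def2-SVP in the gas phase that comes to 9.1 kcal/mol. Free energy is the next kind, and the calculation arrives at a barrier in free energy (harmonic, 1 atm) above the separated molecules at ωB97M-V/def2-TZVP//B3LYP-D3(BJ)/def2-SVP in the gas phase that comes to 20.5 kcal/mol. A different treatment of the low modes gives a barrier in free energy (low modes after Grimme, 1 atm) above the separated molecules at ωB97M-V/def2-TZVP//B3LYP-D3(BJ)/def2-SVP in the gas phase that comes to 21.2 kcal/mol.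

The standard state of a free energy is the reference concentration at which each dissolved species is taken to be present. On that footing the step has a barrier in free energy (harmonic, 1 M) above the separated molecules at ωB97M-V/def2-TZVP//B3LYP-D3(BJ)/def2-SVP in the gas phase that comes to 18.6 kcal/mol. Its partner, the last kind of energy here, is a barrier in free energy (low modes after Grimme, 1 M) above the separated molecules at ωB97M-V/def2-TZVP//B3LYP-D3(BJ)/def2-SVP in the gas phase that comes to 19.3 kcal/mol.

Now the level of theory, with the geometries held as they are. Keeping the structures of the saddle point and of the minima on both sides as B3LYP-D3(BJ)/def2-SVP gave them, the barrier in electronic energy above the separated molecules in the gas phase is 5.6 kcal/mol at B3LYP-D3(BJ)/def2-SVP, 8.4 kcal/mol at M06-2X/6-311+G(d,p), 7.6 kcal/mol at M06-2X/6-31G(d), 7.1 kcal/mol at PBE0-D3(BJ)/def2-TZVP and 8.5 kcal/mol at ωB97M-V/def2-TZVP. Taking the levels in turn against the one that made the geometries, going from B3LYP-D3(BJ)/def2-SVP to M06-2X/6-311+G(d,p)//B3LYP-D3(BJ)/def2-SVP, in electronic energy in the gas phase, raises the barrier, counted from the separated molecules, by 2.8 kcal/mol. Next, going from B3LYP-D3(BJ)/def2-SVP to M06-2X/6-31G(d)//B3LYP-D3(BJ)/def2-SVP, in electronic energy in the gas phase, raises the barrier, counted from the separated molecules, by 2.0 kcal/mol. Then, going from B3LYP-D3(BJ)/def2-SVP to PBE0-D3(BJ)/def2-TZVP//B3LYP-D3(BJ)/def2-SVP, in electronic energy in the gas phase, raises the barrier, counted from the separated molecules, by 1.5 kcal/mol.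

Now the end of the path. The step has a reaction energy of -79.8 kcal/mol in electronic energy between the minima at the two ends of the path at ωB97M-V/def2-TZVP//B3LYP-D3(BJ)/def2-SVP in the gas phase. The step also shows a reaction energy of -76.4 kcal/mol in electronic energy between the minima at the two ends of the path at B3LYP-D3(BJ)/def2-SVP in the gas phase.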